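In the reaction `C[C:1]([C-:4](C#N)[N+:7](c1ccc(F)cc1)=[CH2:6])=[O:8]>>C[C:1]1=[C:4](C#N)[N:7](c2ccc(F)cc2)[CH2:6][O:8]1`, C4 carries three substituents: a cyano group, an acetyl group with C1 as its carbonyl carbon and O8 as its oxygen, and N7. N7 bears a phenyl ring with fluorine para to it and is drawn doubly bonded to the methylene carbon C6. The drawing puts a formal negative charge on C4 and a formal positive charge on N7. As drawn, from left to right, this step is a ring closure of an acyl azomethine ylide to a 4-oxazoline. The new bond is C6-O8. The product holds a five-membered ring with one oxygen and one nitrogen in it, and its drawing has no formal charges. In the same step, C1-O8 drops to a single bond, N7-C6 drops to a single bond and C4-C1 rises to a double bond.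

How high is the saddle point between these two structures, and what exactly does the word barrier denote for it? From which zero is it counted, and how does the number respond to a change of method while the structures stay fixed?

Here the level is ωB97M-V/def2-TZVP//B3LYP-D3(BJ)/def2-SVP in the gas phase, energies are told in electronic energy and a barrier is measured from the reactant at its lowest located minimum, save where something else is named. On that footing, the ring closure has a 4.9 kcal/mol barrier at ωB97M-V/def2-TZVP//B3LYP-D3(BJ)/def2-SVP in the gas phase, in electronic energy, above the reactant at its lowest located minimum. A second zero is the minimum at the reactant end of the path. Counted that way, the step has a 4.9 kcal/mol barrier at ωB97M-V/def2-TZVP//B3LYP-D3(BJ)/def2-SVP in the gas phase, in electronic energy, above the minimum at the reactant end of the path.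

The level of theory is the next thing to vary. Keeping the structures of the saddle point and of the minima on both sides as B3LYP-D3(BJ)/def2-SVP gave them, the barrier in electronic energy above the reactant at its lowest located minimum in the gas phase is 6.3 kcal/mol at B3LYP-D3(BJ)/def2-SVP, 5.4 kcal/mol at B3LYP/6-31G(d), 5.0 kcal/mol at PBE0-D3(BJ)/def2-SVP, 5.9 kcal/mol at ωB97X-D/def2-TZVP and 4.9 kcal/mol at ωB97M-V/def2-TZVP. Three comparisons come next. Going from B3LYP-D3(BJ)/def2-SVP to B3LYP/6-31G(d)//B3LYP-D3(BJ)/def2-SVP, in electronic energy in the gas phase, moves the barrier, counted from the reactant at its lowest located minimum, by 0.9 kcal/mol: the two values count as about the same. Likewise, going from B3LYP-D3(BJ)/def2-SVP to PBE0-D3(BJ)/def2-SVP//B3LYP-D3(BJ)/def2-SVP, in electronic energy in the gas phase, lowers the barrier, counted from the reactant at its lowest located minimum, by 1.3 kcal/mol. In the third comparison, going from B3LYP-D3(BJ)/def2-SVP to ωB97X-D/def2-TZVP//B3LYP-D3(BJ)/def2-SVP, in electronic energy in the gas phase, moves the barrier, counted from the reactant at its lowest located minimum, by 0.4 kcal/mol: the two values count as about the same.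

Where does the step lead? The step ends with a -7.8 kcal/mol reaction energy at B3LYP-D3(BJ)/def2-SVP in the gas phase, in electronic energy, between the minima at the two ends of the path. The same step shows a -12.9 kcal/mol reaction energy at ωB97M-V/def2-TZVP//B3LYP-D3(BJ)/def2-SVP in the gas phase, in electronic energy, between the minima at the two ends of the path.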